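`O=[c:6]1[o:8][n:2][c:3](-[c:5]2ccc(-c3ccccc3F)nc2)[o:4]1`

Start with what is on the page. The starting material has a five-membered ring of two carbons, two oxygens and one nitrogen. A pyridine ring hangs from that ring, and the pyridine carries a fluorophenyl group on another of its carbons. C6 is the carbonyl carbon of the five-membered ring, with O8 on one side and O4 on the other. N2 is bonded to O8 and joined by a double bond to C3. C3 carries O4, and it also carries the pyridine through its bond to C5, a carbon of the pyridine ring.

The reaction as drawn is `O=[c:6]1[o:8][n:2][c:3](-[c:5]2ccc(-c3ccccc3F)nc2)[o:4]1>>O=[C:6]=[O:8].Fc1ccccc1-c1cc[c:5]([N:2]=[C:3]=[O:4])cn1`. As drawn, from left to right, this step is a loss of carbon dioxide from a dioxazolone to an isocyanate (the Lossen type).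

One bond forms and three break. C5-N2 forms, so the pyridine ring ends up on N2. C5-C3 breaks, N2-O8 breaks and C6-O4 breaks. C6 leaves with O8 and its carbonyl oxygen, and O8-C6 rises to a double bond. N2, C3 and O4 stay on the pyridine as one chain, and C3-O4 rises to a double bond. A drawing tells nothing of the energy, and it says nothing on the order in which these bonds change.

To read the path, bond orders are Wiberg bond orders in the IAO basis and charges are IAO charges. For the energies, barriers are counted from the minimum at the reactant end of the path; unless something else is named they are given in electronic energy, in the gas phase, at B3LYP-D3(BJ)/def2-SVP.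

How high is the top of the path that takes the pyridine ring from C3 over to N2? The climb comes out as a barrier of 41.8 kcal/mol in electronic energy above the minimum at the reactant end of the path at B3LYP-D3(BJ)/def2-SVP in the gas phase. Right beside it stands a barrier of 44.4 kcal/mol in electronic energy above the minimum at the reactant end of the path at ωB97M-V/def2-TZVP//B3LYP-D3(BJ)/def2-SVP in the gas phase.

Where does the transition state lie on that way? The transition state comes at 36% of the stretch of the path in which the bonds change. At that place the atoms to look at are N2, O8 and C6 on the five-membered ring, and C5 on the pyridine: at 36% of the stretch of the path in which the bonds change the electronic energy at B3LYP-D3(BJ)/def2-SVP in the gas phase is 41.8 kcal/mol above the minimum at the reactant end of the path, with C5-N2 at 2.14 Å (bond order 0.17), C5-C3 at 1.52 Å (0.86), N2-O8 at 1.93 Å (0.35), C6-O4 at 2.12 Å (0.20).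

How far have C5-N2, C5-C3, N2-O8 and C6-O4 come there, as one set? Judged by how far the bond changes have come at the transition state, 45% on average (under 40% early, over 60% late), the transition state is central; the per cent of the stretch says where it lies on the way, which is another measure.

Do N2-O8 and C6-O4 change in one go with the two bonds at C5, or one after the other? Along the path N2-O8 changes before C5-N2, and along the path C6-O4 changes before C5-C3. Likewise, along the path C5-C3 lags behind N2-O8, and along the path C5-N2 lags behind C6-O4. The path has a single stage.

The pair to look at next is C5-N2 and C5-C3, the two bonds at the pyridine carbon: at 99% of the stretch of the path in which the bonds change the electronic energy at B3LYP-D3(BJ)/def2-SVP in the gas phase is 15.8 kcal/mol below the minimum at the reactant end of the path, with C5-N2 at 1.44 Å (bond order 0.93), C5-C3 at 2.04 Å (0.08), N2-O8 at 2.72 Å (0.00), C6-O4 at 2.58 Å (0.01).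

The point at 99% of that stretch is not the path's end: its energy stands 30.5 kcal/mol above the minimum at the product end of the path. The calculation gives a reaction energy in electronic energy between the minima at the two ends of the path at B3LYP-D3(BJ)/def2-SVP in the gas phase that comes to -46.3 kcal/mol.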